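`Fc1ccc(/[N:7]=[CH:9]/[O:5][c:8]2ccccc2)cc1`

I read the drawing first. N7 carries a phenyl ring with a fluorine para to it, and N7 is double-bonded to C9. C9 has one hydrogen and sits between N7 and O5. O5 holds a plain phenyl ring through C8. The step as drawn is `Fc1ccc(/[N:7]=[CH:9]/[O:5][c:8]2ccccc2)cc1>>Fc1ccc([N:7]([CH:9]=[O:5])[c:8]2ccccc2)cc1`. I commit to this: C8 moves from O5 to N7. C8-N7 forms. C8-O5 breaks. O5-C9 rises to a double bond. C9-N7 drops to a single bond. That is all the drawing gives me.

As drawn, from left to right, this step is a Chapman rearrangement.

What would one expect from these structures alone? The forecaster reasoned that N7 would attack C8. It expected O5 to leave that same carbon and end as the carbonyl oxygen. The forecaster thought the migrating ring would have no electron-withdrawing group to carry the negative charge at C8. It thought the arrangement of N7, C9, O5 and C8 would be costly. The barrier should carry both costs. The forecaster expected N7 to bond to C8 before C8-O5 lengthened. It reasoned that the ring would have to accept charge before O5 could depart. The forecaster expected a path in two stages through a single transition state. That transition state should lie roughly midway.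

Now I follow the path. What follows is electronic energy at B3LYP-D3(BJ)/def2-SVP in the gas phase wherever nothing else is named, with each barrier counted from the minimum at the reactant end of the path. By bond order is meant the Wiberg bond order in the IAO basis. I watch C8-N7 and C8-O5. 26% into the stretch of the path in which the bonds change, the electronic energy at B3LYP-D3(BJ)/def2-SVP in the gas phase stands at 35.6 kcal/mol above the minimum at the reactant end of the path; C8-N7 is 2.07 Å long (bond order 0.19), C8-O5 is 1.60 Å long (0.78).

Where does the transition state lie? The transition state lies at 46% of the stretch of the path in which the bonds change. The blind forecast that the transition state would be central holds: the two forming and breaking bonds have made 47% of their change in bond order at the transition state, on average: by that measure (under 40% early, over 60% late) it is central; where it lies on the way, in per cent of the stretch, is another measure.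

Do C8-N7 and C8-O5 change together or one after the other? C8-O5 and C8-N7 are about equally far along at the transition state. As to the sequence, the blind forecast that C8-N7 would change before C8-O5 along the path stays open: the calculation does not settle it. And the shape of the path? The forecast that the path would run in two stages does not hold: the path has a single stage.

I note that and turn to the energy. How high is the barrier? The calculation gives a 45.2 kcal/mol barrier in electronic energy above the minimum at the reactant end of the path at ωB97M-V/def2-TZVP//B3LYP-D3(BJ)/def2-SVP in the gas phase. The path's own figure is a 44.8 kcal/mol barrier in electronic energy above the minimum at the reactant end of the path at B3LYP-D3(BJ)/def2-SVP in the gas phase. The blind forecast of 38.0 kcal/mol for the barrier in electronic energy above the minimum at the reactant end of the path at B3LYP-D3(BJ)/def2-SVP in the gas phase lies 6.8 kcal/mol under the calculated value.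

Now the far side of the summit. I return to C8-O5, with C8-N7 beside it. 96% into the stretch of the path in which the bonds change, the electronic energy at B3LYP-D3(BJ)/def2-SVP in the gas phase stands at 5.3 kcal/mol above the minimum at the reactant end of the path; C8-N7 is 1.52 Å long (bond order 0.93), C8-O5 is 2.31 Å long (0.03). At 96% of that stretch the path is not yet at its end: the energy there lies 22.9 kcal/mol above the minimum at the product end of the path. For the whole step I have a reaction energy of -17.6 kcal/mol in electronic energy between the minima at the two ends of the path at B3LYP-D3(BJ)/def2-SVP in the gas phase.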